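`COC(=O)[c:8]1o[cH:9][cH:6][cH:4]1.Fc1cccc([CH:1]=[O:7])c1`

You asked how high the barrier of this step is, given that one saddle point can be quoted as several numbers.

Start with the groups around the reacting atoms. One partner is a five-membered ring with one oxygen: its carbon C8 carries the ester group, and C9, on the other side of the ring oxygen, carries a hydrogen. In the other partner, C1 is the aldehyde carbon, with the fluorinated aryl ring on it and O7 doubly bonded to it. Here is the reaction as drawn: `COC(=O)[c:8]1o[cH:9][cH:6][cH:4]1.Fc1cccc([CH:1]=[O:7])c1>>COC(=O)[C@@:8]12O[C@@H:9]([CH:6]=[CH:4]1)[O:7][C@H:1]2c1cccc(F)c1`. C8-C1 and C9-O7 are the two bonds that form. C1-O7 drops to a single bond, C8-C4 and C6-C9 drop to single bonds, and C4-C6 rises to a double bond. At the transition state the reacting atoms form a ring of six atoms, on the endo path.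

As drawn, from left to right, this step is a hetero-Diels-Alder reaction of a diene with a heterodienophile.

The forecaster reasoned that the ester would draw electron density from the diene. It thought the aldehyde an electron-poor partner as well. The forecaster expected a weak orbital interaction at the transition state. It also expected the loss of the ring's stabilization and of a strong carbonyl pi bond to nearly cancel the gain from two new single bonds.

Now we need a convention: energies are given in electronic energy at ωB97M-V/def2-TZVP//B3LYP-D3(BJ)/def2-SVP in the gas phase and a barrier is counted from the separated molecules, unless something else is named. On that footing the calculation gives a barrier of 24.2 kcal/mol above the separated molecules, in electronic energy at ωB97M-V/def2-TZVP//B3LYP-D3(BJ)/def2-SVP in the gas phase. On the climb itself, the blind forecast of 30.0 kcal/mol for the barrier in electronic energy above the separated molecules at ωB97M-V/def2-TZVP//B3LYP-D3(BJ)/def2-SVP in the gas phase proved 5.8 kcal/mol too high.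

Next, change the kind of energy, one term at a time. Zero-point energy is the vibrational energy that a molecule keeps even in its lowest state. Including it yields a barrier of 25.3 kcal/mol above the separated molecules, in electronic energy with zero-point energy at ωB97M-V/def2-TZVP//B3LYP-D3(BJ)/def2-SVP in the gas phase. Enthalpy brings a barrier of 24.8 kcal/mol above the separated molecules, in enthalpy at ωB97M-V/def2-TZVP//B3LYP-D3(BJ)/def2-SVP in the gas phase. Free energy gives a barrier of 38.4 kcal/mol above the separated molecules, in free energy (harmonic, 1 atm) at ωB97M-V/def2-TZVP//B3LYP-D3(BJ)/def2-SVP in the gas phase. Treating the low modes after Grimme gives a barrier of 39.8 kcal/mol above the separated molecules, in free energy (low modes after Grimme, 1 atm) at ωB97M-V/def2-TZVP//B3LYP-D3(BJ)/def2-SVP in the gas phase. Changing the standard state gives two further values: a barrier of 36.5 kcal/mol above the separated molecules, in free energy (harmonic, 1 M) at ωB97M-V/def2-TZVP//B3LYP-D3(BJ)/def2-SVP in the gas phase, and a barrier of 37.9 kcal/mol above the separated molecules, in free energy (low modes after Grimme, 1 M) at ωB97M-V/def2-TZVP//B3LYP-D3(BJ)/def2-SVP in the gas phase.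

Now move the zero. The two partners can also start from the complex they form, and the same saddle point then stands at a barrier of 31.3 kcal/mol above the complex of the two partners, in electronic energy at ωB97M-V/def2-TZVP//B3LYP-D3(BJ)/def2-SVP in the gas phase. From that complex, the free-energy count is a barrier of 33.5 kcal/mol above the complex of the two partners, in free energy (harmonic, 1 M) at ωB97M-V/def2-TZVP//B3LYP-D3(BJ)/def2-SVP in the gas phase. Counted from the complex of the two partners the barrier in electronic energy at B3LYP-D3(BJ)/def2-SVP in the gas phase is 10.2 kcal/mol higher than counted from the separated molecules. One caution: in a basis of this size each partner borrows the other's basis functions once the two are close, which lowers the complex and the transition state by a few kcal/mol against the separated molecules (basis-set superposition).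

Finally, look at where the step leads. The path ends with a reaction energy that comes to 13.9 kcal/mol between the minima at the two ends of the path, in electronic energy at ωB97M-V/def2-TZVP//B3LYP-D3(BJ)/def2-SVP in the gas phase. The two sides show a reaction energy that comes to 6.5 kcal/mol between the separate, relaxed molecules of the two sides, in electronic energy at ωB97M-V/def2-TZVP//B3LYP-D3(BJ)/def2-SVP in the gas phase. The blind forecast of 1.0 kcal/mol for the reaction energy in electronic energy between the separate, relaxed molecules of the two sides at ωB97M-V/def2-TZVP//B3LYP-D3(BJ)/def2-SVP in the gas phase proved 5.5 kcal/mol too low.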